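`[Cl:7][C:9][Cl:2].CC(C)(c1cccc(C(F)(F)F)c1)[C:6]#[CH:4]>>CC(C)(c1cccc(C(F)(F)F)c1)[C:6]1=[CH:4][C:9]1([Cl:7])[Cl:2]`

`[Cl:7][C:9][Cl:2].COC(=O)OC(C)(C)[C:6]#[CH:4]>>COC(=O)OC(C)(C)[C:6]1=[CH:4][C:9]1([Cl:7])[Cl:2]`

One class holds both reactions shown: taken from left to right as drawn, either one is an addition of a singlet carbene to an alkyne (a cyclopropene forms).

The 3-(trifluoromethyl)phenyl member and the methoxycarbonyloxy member start from the same carbene carbon, C9, which carries Cl7 and Cl2, and from a terminal alkyne whose triple bond joins C4 to C6. C4 carries the alkyne hydrogen. C6 is joined to a carbon bearing two methyl groups. Those two molecules make up the left-hand side of each reaction. The right-hand side of each is one molecule with a ring of three carbons: C4, C6 and C9. The new bonds are C9-C4 and C9-C6, in both members alike. C4-C6, a triple bond on the left, is a double bond in the ring on the right. As drawn, no two atoms bonded on the left are parted on the right.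

The group that changes is bonded to the carbon with the two methyl groups. In the 3-(trifluoromethyl)phenyl member it is a benzene ring, joined through one ring carbon, with a trifluoromethyl group in the meta position. In the methoxycarbonyloxy member it is an oxygen atom on that carbon, then a carbonyl carbon, then a methoxy group. Its place is alike on both sides of the arrow: on the carbon next to C6, which is an alkyne carbon on the left and a ring carbon on the right. The group stands on none of C4, C6 and C9.

Two reaction energies within 1.0 kcal/mol of each other are too close to call; otherwise the more negative one is named as the lower; at neither level is a structure relaxed again: reactants and products stand as optimised at B3LYP-D3(BJ)/def2-SVP; right-hand side less left-hand side, taken between the separate, relaxed molecules of the two sides: that is either member's reaction energy; neither the kind of energy nor the medium changes: each number is an electronic reaction energy in the gas phase.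

Taken at B3LYP-D3(BJ)/def2-SVP, the reaction energy is -74.1 kcal/mol in the 3-(trifluoromethyl)phenyl member's case and -75.6 kcal/mol in the methoxycarbonyloxy member's; the two differ by 1.5 kcal/mol, with the methoxycarbonyloxy member the lower.

At ωB97M-V/def2-TZVP the 3-(trifluoromethyl)phenyl member shows a reaction energy of -68.0 kcal/mol, the methoxycarbonyloxy member one of -69.2 kcal/mol; the methoxycarbonyloxy member's reaction energy is the lower of the two, by 1.2 kcal/mol.

Subtracting the 3-(trifluoromethyl)phenyl member's reaction energy from the methoxycarbonyloxy member's gives the energy of a formal exchange: the methoxycarbonyloxy member's reaction forwards, the 3-(trifluoromethyl)phenyl member's backwards.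

Putting ωB97M-V/def2-TZVP in place of B3LYP-D3(BJ)/def2-SVP shifts the 3-(trifluoromethyl)phenyl member's reaction energy by +6.1 kcal/mol and the methoxycarbonyloxy member's by +6.4 kcal/mol; with its sign, the difference is -1.5 kcal/mol before and -1.2 kcal/mol after the change, 0.3 kcal/mol apart.

From 147 reactions of this class 249 pairs were formed and counted: by size, reaction energies shift by 6.3 kcal/mol in the median and differences change by 0.3 kcal/mol; eight in ten differences change by no more than 0.8 kcal/mol; 101 pairs can be ranked at B3LYP-D3(BJ)/def2-SVP, and at ωB97M-V/def2-TZVP the ranking is unchanged in 72, reversed in none and lost, as too close, in 29; this pair was itself counted for the class.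

On a further pair from this class, no correction is applied: the difference at B3LYP-D3(BJ)/def2-SVP is taken over at ωB97M-V/def2-TZVP, and eight times out of ten that misses by 0.8 kcal/mol or less; of the 101 ranked pairs the ranking survives in 72; for a single reaction energy the median shift is 6.3 kcal/mol: at least twice a difference's 0.3 kcal/mol; the accuracy of either level is not what these counts test.

For this pair the rule is off by 0.3 kcal/mol, a miss within the 0.8 kcal/mol that covers eight pairs in ten; the methoxycarbonyloxy member stays the lower member, at B3LYP-D3(BJ)/def2-SVP and at ωB97M-V/def2-TZVP.

How often such an estimate holds was counted on some computed cases of the class; for further cases it may hold less often.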